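`FC(F)(F)[C:9]([CH:4]=[CH2:6])=[N+:5]=[N-:7]`

Which bonds have to be made and broken among C4, C6, C9, N5 and N7 in `FC(F)(F)[C:9]([CH:4]=[CH2:6])=[N+:5]=[N-:7]>>FC(F)(F)[C:9]1=[CH:4][CH2:6][N:7]=[N:5]1`?

The step drawn here, read from left to right, is a 1,5-electrocyclisation of a vinyldiazo compound to a 3H-pyrazole.

What does the starting molecule look like? It is an open chain of carbon and nitrogen atoms. C6 is a methylene end with two hydrogens, double-bonded to C4. C4 carries one hydrogen and is singly bonded to C9. C9 has no hydrogen: it bears the trifluoromethyl group and the diazo unit. In that unit N5 stands next to C9 and has a formal positive charge, while the terminal N7 has a formal negative charge. The molecule as a whole is neutral.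

Which bond is new? One bond forms: C6-N7. It joins the two ends of the chain, so a five-membered ring closes.

Does anything break? None of the links of the chain is lost. The atoms that were joined in the reactant are still joined in the product, and what changes there is the order of the bonds.

Where do the double bonds go? C6-C4 drops to a single bond. C4-C9 rises to a double bond. C9-N5 drops to a single bond. N5 and N7 are drawn with a double bond between them on both sides of the arrow.

What is new in the product? It has a ring of five atoms with two nitrogens side by side. C6 is now a ring methylene bonded to N7, C9 bears the trifluoromethyl group within the ring and is double-bonded to C4, and the formal charges are gone.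

B3LYP-D3(BJ)/def2-SVP, gas phase, for energies, geometries and harmonic frequencies alike; in this class one molecule passes through the saddle point, and both barriers count from the reactant at its lowest located minimum.

The energy that vibrations keep at absolute zero, the zero-point energy, differs between starting point and saddle point: that difference is added.

This reaction's barrier: 25.9 kcal/mol in electronic energy, 24.9 kcal/mol with zero-point energy; the correction is -1.0 kcal/mol.

57 reactions of the class are counted: their median correction is -1.0 kcal/mol, and four of five run from -1.2 kcal/mol to -0.8 kcal/mol.

A margin of 0.2 kcal/mol around the electronic barrier less 1.0 kcal/mol took in at least four in five of these reactions: keep it for a further reaction.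

25.9 kcal/mol less 1.0 kcal/mol leaves 24.9 kcal/mol; computed: 24.9 kcal/mol; the gap, 0.0 kcal/mol, lies inside the margin.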